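Which groups sit on or next to the reacting atoms? The reaction as drawn: `CCOC(=O)[C:8]1=[C:2](C)[O:6][C:9](=[O:1])[C:10]1=[O:3]>>CCOC(=O)[C:8]([C:2](C)=[O:6])=[C:10]=[O:3].[C-:9]#[O+:1]`.

The step drawn here, read from left to right, is a loss of carbon monoxide from a furan-2,3-dione to an alpha-oxoketene.

What does the reactant carry? Its ring has five atoms, four of them carbon and one oxygen. C9 is a carbonyl carbon bearing O1, and it stands in the ring between the ring oxygen O6 and C10. C10 is a second carbonyl carbon, bearing O3. C8 carries the ethyl ester group, C2 carries the methyl group, and C8 and C2 share the ring's carbon-carbon double bond.

What stands on the product side? There are two molecules. The larger, `CCOC(=O)[C:8](=[C:10]=[O:3])[C:2](C)=[O:6]`, is open-chained: C2 and O6 make up a ketone carbonyl, and C8, C10 and O3 make up a ketene unit. The smaller, `[C-:9]#[O+:1]`, consists of C9 and O1 alone, drawn with a formal negative charge on C9 and a formal positive charge on O1.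

Which bonds are gone, and which are new? Two bonds break, O6-C9 and C9-C10, and these are the two ring bonds of C9. No bond forms between atoms that were apart in the reactant.

Which of the remaining bonds change as drawn? O6-C2 rises to a double bond. C8-C2 drops to a single bond. C10-C8 rises to a double bond. C9-O1 rises to a triple bond.

Both reaction energies are differences between the separate, relaxed molecules of the two sides, product side less reactant side; energies, geometries and harmonic frequencies alike come from B3LYP-D3(BJ)/def2-SVP, gas phase; throughout this class one molecule becomes two. For this step the calculation gives a reaction energy of 19.4 kcal/mol in electronic energy and of 15.3 kcal/mol with zero-point energy: its correction is -4.1 kcal/mol. Every vibration keeps some energy even at absolute zero, its zero-point energy; one molecule ends as two, so some vibrations have turned into free motion, and the product side holds less zero-point energy. Taking every class together, over 8,144 computed steps in which one molecule becomes two, none larger than 24 non-hydrogen atoms, the median of the corrections is -3.8 kcal/mol and four in five fall between -5.0 kcal/mol and -2.4 kcal/mol; a step of an unknown class can go by this: take 3.8 kcal/mol off its electronic reaction energy, give or take 1.4 kcal/mol. -4.3 kcal/mol is the median correction of 350 counted steps of this one class; four in five of them lie from -4.5 kcal/mol to -3.9 kcal/mol; the step told here stands inside that range. Knowing the class sharpens the estimate: take 4.3 kcal/mol off the electronic reaction energy of a further step to reach the one with zero-point energy, margin 0.4 kcal/mol (how far that range reaches from its median); it is the correction's spread that the margin measures: how accurate the reaction energy is at this level is another matter. Here the rule by the count of molecules yields 15.6 kcal/mol and the calculation 15.3 kcal/mol: a gap of 0.3 kcal/mol, inside that rule's margin of 1.4 kcal/mol. The class's rule on this step: 19.4 kcal/mol less 4.3 kcal/mol gives 15.1 kcal/mol, 0.2 kcal/mol from the computed 15.3 kcal/mol, inside the class's margin of 0.4 kcal/mol; on this step the class's rule is the closer of the two. This step's electronic reaction energy is better taken from ωB97M-V/def2-TZVP, which on the same geometries gives +11.9 kcal/mol.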